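`Clc1ccccc1-[c:6]1cc[c:1]([O:4][CH2:11][CH:3]=[CH2:8])[cH:7][cH:2]1`

The oxygen O4 sits on the ring carbon C1 and carries the allyl group through its methylene carbon C11. From C11 the chain runs through C3 to the terminal carbon C8. The ring carbon C7 stands next to C1 and bears a hydrogen, and C2 lies between C7 and C6. The chlorophenyl group sits on C6, opposite C1 in the ring.

The step as drawn is `Clc1ccccc1-[c:6]1cc[c:1]([O:4][CH2:11][CH:3]=[CH2:8])[cH:7][cH:2]1>>Clc1ccccc1[C:6]1=[CH:2][C@@H:7]([CH2:8][CH:3]=[CH2:11])[C:1](=[O:4])C=C1`.

The step drawn here, read from left to right, is a Claisen-type [3,3]-sigmatropic rearrangement of an allyl vinyl or allyl aryl ether, sulfide or amine.

C7-C8 forms and O4-C11 breaks. C1-O4 rises to a double bond. C11-C3 rises to a double bond as well, and C3-C8 drops to a single bond.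

What would one expect from these structures? The forecaster reasoned that the carbon ring would give up its benzene character on the way to the ketone. It expected that loss to make the step harder than its aliphatic counterparts, and it expected the boat shape to add further cost. The forecaster expected the ketone to lie above the ether, so the transition state would come late. The forecaster reasoned that O4-C11 would change earlier than C7-C8 because the oxygen would leave as an electron-rich group. The two bonds should still change in one concerted stage.

Now the path. Energies are given in electronic energy at B3LYP-D3(BJ)/def2-SVP in the gas phase and a barrier is counted from the minimum at the reactant end of the path, unless something else is named, and the bond orders are of Wiberg's kind, in the IAO basis. This step's numbers are for its boat transition state, which lies above the chair.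

How far apart do C7 and C8 stand on the climb, and O4 and C11? Once 27% of the stretch of the path in which the bonds change lies behind, the electronic energy at B3LYP-D3(BJ)/def2-SVP in the gas phase has come to 29.2 kcal/mol above the minimum at the reactant end of the path; C7-C8 measures 2.55 Å (bond order 0.09), O4-C11 measures 1.87 Å (0.60).

Where does the transition state lie? The transition state comes at 56% of the stretch of the path in which the bonds change. The blind forecast that the transition state would be late does not hold: the two forming and breaking bonds have made 55% of their change in bond order at the transition state, on average: by that measure (under 40% early, over 60% late) it is central; where it lies on the way, in per cent of the stretch, is another measure.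

How high is the climb? The calculation offers a barrier that comes to 43.9 kcal/mol in electronic energy above the minimum at the reactant end of the path at ωB97M-V/def2-TZVP//B3LYP-D3(BJ)/def2-SVP in the gas phase. Beside it stands a barrier that comes to 36.2 kcal/mol in electronic energy above the minimum at the reactant end of the path at B3LYP-D3(BJ)/def2-SVP in the gas phase. The blind forecast of 40.0 kcal/mol for the barrier in electronic energy above the minimum at the reactant end of the path at B3LYP-D3(BJ)/def2-SVP in the gas phase proved 3.8 kcal/mol too high.

Do the two bonds change together or one after the other? The blind forecast that O4-C11 would change before C7-C8 along the path holds: along the path O4-C11 changes before C7-C8. O4-C11 is half changed at 36% of the stretch of the path in which the bonds change, while C7-C8 is half changed at 66% of that stretch.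

Does the path break into separate stages? The blind forecast that the path would run in one stage holds: the path runs in one stage.

What do C7-C8 and O4-C11 look like further on? Once 74% of the stretch of the path in which the bonds change lies behind, the electronic energy at B3LYP-D3(BJ)/def2-SVP in the gas phase has come to 33.6 kcal/mol above the minimum at the reactant end of the path; C7-C8 measures 2.04 Å (bond order 0.57), O4-C11 measures 2.41 Å (0.10).

At 74% of that stretch the path is not yet at its end: the energy there lies 21.5 kcal/mol above the minimum at the product end of the path. The step as a whole carries a reaction energy that comes to 12.1 kcal/mol in electronic energy between the minima at the two ends of the path at B3LYP-D3(BJ)/def2-SVP in the gas phase.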